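Two bonds are at stake in `CCC/[CH:6]=[CH:9]/[CH2:5][Si:2](F)(F)F>>CCC[C@@H:6]([CH:9]=[CH2:5])[Si:2](F)(F)F`: Si2-C6 has to form and Si2-C5 has to break. As drawn, from left to right, this step is a 1,3-silyl shift of an allylsilane.

In the reactant, C5 is a methylene carbon that carries the trifluorosilyl group, C9 stands next to it, and C6 bears the propyl chain; C9 and C6 share the double bond. In the product, silicon is attached to C6, which has become a stereocentre with four different partners: the propyl chain, one hydrogen, the silicon and C9. The double bond now joins C9 to C5, a terminal methylene carbon. C5-C9 rises to a double bond, and C9-C6 drops to a single bond. C5 carries two hydrogens on both sides of the arrow, and C9 and C6 carry one each. The three fluorines stay on silicon, and the propyl chain is untouched. The three carbons C5, C9 and C6 make up the chain along which the silicon has to shift, from one end of it to the other.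

Two conventions come in here. Energies are given in electronic energy at B3LYP-D3(BJ)/def2-SVP in the gas phase and a barrier is counted from the minimum at the reactant end of the path, unless something else is named. By bond order is meant the Wiberg bond order in the IAO basis, by charge the IAO charge.

The two bonds to watch along the path are Si2-C6 and Si2-C5. How long are they near the start of the stretch, and how high does the energy stand there? At 1% of the stretch of the path in which the bonds change, the electronic energy at B3LYP-D3(BJ)/def2-SVP in the gas phase is 24.2 kcal/mol above the minimum at the reactant end of the path, with Si2-C6 at 2.70 Å (bond order 0.07), Si2-C5 at 1.86 Å (0.80).

Where does the transition state lie on this stretch? The transition state lies at 55% of the stretch of the path in which the bonds change. The path has a single stage.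

What lengths and bond orders do Si2-C6 and Si2-C5 have at that saddle point? At 55% of the stretch of the path in which the bonds change, the electronic energy at B3LYP-D3(BJ)/def2-SVP in the gas phase is 46.6 kcal/mol above the minimum at the reactant end of the path, with Si2-C6 at 2.15 Å (bond order 0.36), Si2-C5 at 2.17 Å (0.36).

Is the transition state early, central or late? Early or late is judged here by the bond orders: on average the two forming and breaking bonds have come 51% of their way at the transition state (early under 40%, late over 60%), which makes it central; the place on the way, in per cent of the stretch, is a second measure.

How high is the saddle point? The calculation gives a barrier of 46.6 kcal/mol at B3LYP-D3(BJ)/def2-SVP in the gas phase, in electronic energy, above the minimum at the reactant end of the path. Beside it stands a barrier of 46.9 kcal/mol at ωB97M-V/def2-TZVP//B3LYP-D3(BJ)/def2-SVP in the gas phase, in electronic energy, above the minimum at the reactant end of the path.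

Where do Si2-C6 and Si2-C5 stand at the far side of the stretch? At 99% of the stretch of the path in which the bonds change, the electronic energy at B3LYP-D3(BJ)/def2-SVP in the gas phase is 22.9 kcal/mol above the minimum at the reactant end of the path, with Si2-C6 at 1.88 Å (bond order 0.77), Si2-C5 at 2.71 Å (0.07). The point at 99% of that stretch is not the path's end: its energy stands 19.0 kcal/mol above the minimum at the product end of the path. The step as a whole carries a reaction energy of 3.9 kcal/mol at B3LYP-D3(BJ)/def2-SVP in the gas phase, in electronic energy, between the minima at the two ends of the path.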